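In `C[N:4]=[CH2:6].[H]/N=[CH:2]\[CH3:3]>>C[NH:4][CH3:6].N=[C:2]=[CH2:3]`, the bonds to be made are C6-H3 and N4-H2, and the bonds to be broken are C3-H3 and C2-H2. In this step, as in every member of its class, a carbon-hydrogen bond forms, a hydrogen-nitrogen bond forms, two carbon-hydrogen bonds break, a carbon-carbon single bond becomes a double bond and a carbon-nitrogen double bond becomes a single bond; the members are steps that start from two molecules, all from a public data set and recomputed here. In the steps of one class the same bonds change and the same ones share an atom; the members have at most 9 non-hydrogen atoms. The first molecule, `[CH2:6]=[N:4]C`, is the imine of formaldehyde with a methyl group on nitrogen: N4 carries that methyl group, and C6 is a methylene end with two hydrogens of its own beside its double bond to N4. The second molecule, `[H]/N=[CH:2]\[CH3:3]`, is the imine of acetaldehyde with a single hydrogen on its nitrogen. Its C2 carries H2, the imine nitrogen and C3, and C3 is a methyl carbon that holds H3 and two further hydrogens. H3 passes from C3 to C6, and H2 passes from C2 to N4. C6-N4 drops to a single bond, and C3-C2 rises to a double bond. At the saddle point the reacting atoms form a ring of six atoms: C6, H3, C3, C2, H2 and N4. In the amine `C[NH:4][CH3:6]`, N4 now bears the former H2 and two methyl groups, one of them built on C6. In the ketenimine `[CH2:3]=[C:2]=N`, C2 bears no hydrogen and has double bonds to both neighbours, and C3 is a methylene end. The geometries come from B3LYP-D3(BJ)/def2-SVP; the barriers, electronic energies in the gas phase, count from the separated molecules. From B3LYP/def2-SVP to B3LYP-D3(BJ)/def2-SVP this step's barrier goes from 59.4 kcal/mol to 54.8 kcal/mol: by -4.6 kcal/mol. In its class, 54 steps computed alike, the same change comes to -5.8 kcal/mol in the median and to between -6.6 kcal/mol and -4.8 kcal/mol in eight of ten: this step lies over the upper end of that span. What carries over to a next step computed alike is the barrier at B3LYP/def2-SVP plus the class's median, with an allowance of 1.0 kcal/mol, as an estimate of the barrier at B3LYP-D3(BJ)/def2-SVP: eight of ten or more of the counted steps lay inside. Left as it stands, this step's 59.4 kcal/mol at B3LYP/def2-SVP lies 4.6 kcal/mol from its barrier at B3LYP-D3(BJ)/def2-SVP; once the median is added the distance is 1.2 kcal/mol (the sum: 53.6 kcal/mol): outside the allowance. The 54 steps counted include this step.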